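Note to self on one step. The forecaster could see the structures, the bonds that change, the level, the medium and what was asked. It could see no number of the calculation.

The step as drawn, with labels on the reacting atoms, is `C[C:5]([CH3:4])=[C:8](C)/[CH:2]=[N:3]/CC#N>>C[C:5](=[CH2:4])/[C:8](C)=[CH:2]\[NH:3]CC#N`. C4 is a methyl carbon on C5, and H4 is one of its hydrogens. C5 is doubly bonded to C8, C8 is singly bonded to C2, and C2 is doubly bonded to N3. C5 carries a second methyl group, C8 carries one as well, and N3 carries the cyanomethyl group. H4-C4 breaks and H4-N3 forms. C4-C5 rises to a double bond, C5-C8 drops to a single bond, C8-C2 rises to a double bond and C2-N3 drops to a single bond.

As drawn, from left to right, this step is a [1,5] sigmatropic shift of hydrogen from a methyl group, cis to the imine carbon and facing the lone pair of nitrogen, to the nitrogen of a 1-azadiene, giving a dienamine.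

The forecaster started from the all-carbon case. It thought such a shift in a diene would be slow because the partial bonds to hydrogen would be weak at the midpoint. It reasoned that the imine nitrogen would be a better hydrogen acceptor than carbon. The methyl groups on C5 and C8 were expected to hold the chain in the needed conformation. The cyanomethyl group on N3 was thought to weaken the acceptor power of the nitrogen slightly. The forecaster concluded that the barrier would sit somewhat below the all-carbon case. It expected the product to lie close to the reactant in energy, and it reasoned that the transition state should then stand near the middle of the path. For the two bonds to hydrogen it expected a stretched H4-C4 and a shorter H4-N3 because the equilibrium nitrogen-hydrogen bond would be shorter.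

Now the calculation, energy to begin with. Here the level is PBE0-D3(BJ)/def2-TZVP//B3LYP-D3(BJ)/def2-SVP in the gas phase, energies are told in electronic energy and a barrier is measured from the minimum at the reactant end of the path, save where something else is named. The saddle point comes with a single imaginary frequency of 1749i cm-1. For the climb, the calculation arrives at a barrier that comes to 24.4 kcal/mol in electronic energy above the minimum at the reactant end of the path at PBE0-D3(BJ)/def2-TZVP//B3LYP-D3(BJ)/def2-SVP in the gas phase. The blind forecast of 32.0 kcal/mol for the barrier in electronic energy above the minimum at the reactant end of the path at PBE0-D3(BJ)/def2-TZVP//B3LYP-D3(BJ)/def2-SVP in the gas phase turned out 7.6 kcal/mol too high. The step as a whole comes with a reaction energy of 2.0 kcal/mol in electronic energy between the minima at the two ends of the path at PBE0-D3(BJ)/def2-TZVP//B3LYP-D3(BJ)/def2-SVP in the gas phase. The path runs in one stage.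

Next, the geometry of the two bonds to hydrogen. The breaking bond starts from H4-C4 at 1.09 Å at the reactant end of the path and comes to H4-C4 at 1.39 Å at the transition state. The forecast of 1.42 Å for H4-C4 turned out 0.03 Å too long, which counts as a hit. The forming bond ends with H4-N3 at 1.02 Å at the product end of the path and passes through H4-N3 at 1.32 Å at the transition state. The forecast of 1.33 Å for H4-N3 turned out 0.01 Å too long, which counts as a hit.

What about the electrons in these bonds and along the chain? Bond orders are Wiberg bond orders in the IAO basis and charges are IAO charges, at B3LYP-D3(BJ)/def2-SVP. The two bonds to hydrogen show a bond order of 0.44 for H4-N3 at the transition state and a bond order of 0.45 for H4-C4. The two chain bonds drawn single in the reactant carry a bond order of 1.34 for C4-C5 and a bond order of 1.37 for C8-C2. The two drawn double in the reactant carry a bond order of 1.38 for C5-C8 and a bond order of 1.47 for C2-N3.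

Then the three atoms around the moving hydrogen, each from one end of the path to the saddle. H4 carries 0.16 e on H4 at the reactant end of the path and then 0.21 e on H4 at the transition state. C4 carries -0.40 e on C4 at the reactant end of the path and then -0.45 e on C4 at the transition state. N3 carries -0.28 e on N3 at the reactant end of the path and then -0.29 e on N3 at the transition state.

The motion across the saddle comes next. H4-N3 makes up 52% of the stretching of the two forming and breaking bonds in the imaginary mode, and H4-C4 makes up 48% of the stretching of the two forming and breaking bonds in the imaginary mode.

Last question: how far have the bonds come? H4-N3 has covered 49% of the way to its product bond order at the transition state, and H4-C4 has covered 53% of the way to its product bond order. On average the two forming and breaking bonds stand at 51% of their change in bond order. On where the transition state stands, the blind forecast that the transition state would be central holds: this is a central transition state.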